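Which bonds have to be made and broken, between which labelled atoms, in `O=[c:8]1[o:2][n:9][c:1](-[c:4]2ccc(OC(F)(F)F)nc2)[o:3]1>>O=[C:8]=[O:2].FC(F)(F)Oc1cc[c:4]([N:9]=[C:1]=[O:3])cn1`?

As drawn, from left to right, this step is a loss of carbon dioxide from a dioxazolone to an isocyanate (the Lossen type).

One bond has to be made, C4-N9, and three have to be broken: C4-C1, N9-O2 and C8-O3. The left side is one molecule, and its five-membered ring runs through C8, O2, N9, C1 and O3. C8 is the carbonyl carbon of that ring: an unlabelled oxygen is doubly bonded to it, beside its ring bonds to O2 and O3. C1 is the ring carbon that carries the substituent, a pyridine ring bonded through C4. In that six-membered ring, the carbon three ring bonds away from C4 bears a trifluoromethoxy group, and the ring nitrogen stands next to this substituted carbon. No hydrogen is attached to any of C1, C4, C8, N9, O2 or O3. The right side holds two molecules. One is carbon dioxide, built from C8, O2 and the unlabelled oxygen, and in it O2-C8 rises to a double bond. The other is the isocyanate: N9, C1 and O3 make a chain of three atoms, C1-O3 rises to a double bond, and the chain is attached to the pyridine ring through C4-N9, the new bond.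

Energies, geometries and harmonic frequencies alike come from B3LYP-D3(BJ)/def2-SVP, gas phase; the class is one in which one molecule becomes two; the two reaction energies told here are taken between the separate, relaxed molecules of the two sides, as the product side's energy less the reactant side's. For this step the calculation gives a reaction energy of -41.5 kcal/mol in electronic energy and of -44.1 kcal/mol with zero-point energy: its correction is -2.6 kcal/mol. The correction is a change in zero-point energy, the energy that every vibration keeps even at absolute zero: one molecule ends as two, so some vibrations have turned into free motion, and the product side holds less zero-point energy. Over all 8,144 computed steps in which one molecule becomes two, whatever their class, none larger than 24 non-hydrogen atoms, the median of the corrections is -3.8 kcal/mol and four in five fall between -5.0 kcal/mol and -2.4 kcal/mol; where no class is known, take 3.8 kcal/mol off the electronic reaction energy and keep a margin of 1.4 kcal/mol. Counting this class alone, 256 steps give a median correction of -2.6 kcal/mol, four in five between -2.8 kcal/mol and -2.5 kcal/mol; this step's own correction lies inside that range. The finer rule puts the reaction energy with zero-point energy of a further step of the class at its electronic reaction energy less 2.6 kcal/mol, margin 0.2 kcal/mol, that range's farthest reach from its median; what the margin covers is the correction's spread, not the error of a reaction energy. For this step the count of molecules alone leads to -45.3 kcal/mol, the calculation to -44.1 kcal/mol: a gap of 1.2 kcal/mol, inside the count's margin of 1.4 kcal/mol. The class's rule on this step: -41.5 kcal/mol less 2.6 kcal/mol gives -44.1 kcal/mol, which is the computed value to the tenth; on this step the class's rule is the closer of the two.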